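`[cH:3]1[cH:8][n:2][n:6][cH:7][n:5]1.CC(=O)[C:9](C)=[CH2:11]>>CC(=O)[C@:9]1(C)[C@@H:7]2[N:6]=[N:2][C@@H:8]([CH:3]=[N:5]2)[CH2:11]1`

`[cH:3]1[cH:8][n:2][n:6][cH:7][n:5]1.C[Si](C)(C)[C:9](C)=[CH2:11]>>C[Si](C)(C)[C@@:9]1(C)[C@H:7]2[N:6]=[N:2][C@H:8]([CH:3]=[N:5]2)[CH2:11]1`

The pair shown is made of two reactions of a single class: each time, from left to right as drawn, a Diels-Alder reaction of an azine with an alkene or allene.

The single change between the two structures is the group on C9: an acetyl group in the acetyl member, a trimethylsilyl group in the trimethylsilyl member. The left-hand side of each reaction holds two molecules. One is the same six-membered azine in both, its ring running C3, C8, N2, N6, C7, N5. The other is an alkene with the double bond C11-C9, in which C11 is a methylene end and C9 carries a methyl group and the changed group. The right-hand side holds one molecule, a bicycle with C7 and C8 as bridgehead atoms. Two bonds form, C8-C11 and C7-C9, and none of the drawn bonds breaks. C11-C9 drops to a single bond. N2-N6 and C3-N5 each rise to a double bond. C8-N2, N6-C7, C3-C8 and C7-N5 each drop to a single bond. Three two-atom bridges, N2-N6, C3-N5 and C11-C9, link the bridgehead atoms. On the left-hand side the changed group sits on C9, an atom of the double bond; on the right-hand side it sits on the same C9, now bonded to the bridgehead C7 and to C11, and so on an atom whose bonds change.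

The four numbers rest on the structures optimised at B3LYP-D3(BJ)/def2-SVP, on which the harmonic frequencies are computed at the same level; the four reaction energies are computed at B3LYP-D3(BJ)/def2-SVP for the gas phase; for both members the reaction energy is taken between the separate, relaxed molecules of the two sides, right-hand side less left-hand side; lower means further towards the negative; at 1.0 kcal/mol or less apart, two reaction energies are too close to call; each free energy is that of ideal gases at 1 atm and 298.15 K; both reactions join two molecules into one; the entropy lost with the free motion of two molecules enters only the free energy, with a plus sign.

In electronic energy, -12.2 kcal/mol is computed as the reaction energy of the acetyl member, -14.2 kcal/mol as that of the trimethylsilyl member: the trimethylsilyl member is lower in reaction energy by 2.0 kcal/mol.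

The reaction energies in free energy are 6.2 kcal/mol (the acetyl member) and 4.4 kcal/mol (the trimethylsilyl member); the difference comes to 1.8 kcal/mol, and the lower value belongs to the trimethylsilyl member.

The difference, the trimethylsilyl member's reaction energy less the acetyl member's, is what a formal exchange would cost or give: the trimethylsilyl member's reaction forwards together with the acetyl member's backwards.

The acetyl member's reaction energy shifts by +18.4 kcal/mol between electronic energy and free energy; the trimethylsilyl member's shifts by +18.6 kcal/mol; that takes the difference from -2.0 kcal/mol to -1.8 kcal/mol: a change of 0.2 kcal/mol.

The count for this class covers 319 pairs built from 277 reactions: one reaction energy shifts by 18.9 kcal/mol and a pair's difference by 0.6 kcal/mol (median sizes); in eight pairs out of ten the difference changes by 1.1 kcal/mol at most; for the 233 pairs that can be ranked in electronic energy, the ranking in free energy is the same in 213, reversed in none and too close to call in 20; this pair was itself counted for the class.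

If a further pair from the class is to be judged, the difference in free energy can be put equal to the one in electronic energy, a rule that is off by 1.1 kcal/mol or less eight times out of ten; in 213 of the 233 ranked pairs the lower member stays the same; a difference changes by 0.6 kcal/mol in the median, a reaction energy on its own shifts by 18.9 kcal/mol: at least twice as much; agreement between the two settings is counted; the accuracy of the harmonic treatment is a separate matter.

Carried over unchanged, this pair's difference would be off by 0.2 kcal/mol, within the 1.1 kcal/mol allowed; in electronic energy as in free energy, the lower reaction energy belongs to the trimethylsilyl member.

How often such an estimate holds was counted on some computed cases of the class; for further cases it may hold less often.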